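`C/[C:1](=[N:8]\C1CC1)[N-:3][N+:7]#[C:6]c1cccc(F)c1`

The one bond we have to make is C6-N8, and no bond is drawn as breaking in the step we are putting on the board: `C/[C:1](=[N:8]\C1CC1)[N-:3][N+:7]#[C:6]c1cccc(F)c1>>C[c:1]1[n:8](C2CC2)[c:6](-c2cccc(F)c2)[n:7][n:3]1`. As drawn, from left to right, this step is a ring closure of an N-imidoyl nitrile imine to a 4H-1,2,4-triazole. Let us read the left side slowly. C1 carries a methyl group and stands double-bonded to N8, and N8 carries the cyclopropyl ring. C1 is also joined to N3, which holds the formal negative charge. N3 is joined to N7, which holds the formal positive charge, and N7 is triple-bonded to C6. C6 carries the aryl ring, with its fluorine meta to the point of attachment. The right side is drawn with a five-membered ring. That ring runs C1, N8, C6, N7, N3, and the open chain has closed on itself.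

One convention goes on the board now: charges are IAO charges and bond orders are Wiberg bond orders in the IAO basis, at B3LYP-D3(BJ)/def2-SVP. What do we want to know? How far has C6-N8 come at the transition state? What are the other bonds of the chain doing by then? Does electron density pass between N8 and C6 at that point? And how high is the climb?

We begin with the distance. The optimised saddle point has a C6-N8 distance of 2.44 Å at the transition state, and the path ends with a C6-N8 distance of 1.39 Å at the product end of the path. Back at the saddle point, the calculation has a C6-N8 bond order of 0.20 at the transition state. C6-N8 stands at 14% of its change in bond order. Along the chain, the same structure shows an N3-C1 bond order of 1.15, a C6-N7 bond order of 2.16 and a C1-N8 bond order of 1.69.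

Now the electrons, atom by atom. N8 has a charge of -0.36 e on N8 at the reactant end of the path and then a charge of -0.33 e on N8 at the transition state. C6 has a charge of 0.08 e on C6 at the reactant end of the path and then a charge of 0.13 e on C6 at the transition state.

Where on the path does all this put us? This is an early transition state.

Now the climb. Unless something else is named, barriers are counted from the reactant at its lowest located minimum and given in free energy (low modes after Grimme, 1 M), in the gas phase, at ωB97M-V/def2-TZVP//B3LYP-D3(BJ)/def2-SVP. From the calculation comes a 4.6 kcal/mol barrier at ωB97M-V/def2-TZVP//B3LYP-D3(BJ)/def2-SVP in the gas phase, in free energy (low modes after Grimme, 1 M), above the reactant at its lowest located minimum. And where does the step end? The path finishes with a -58.9 kcal/mol reaction energy at ωB97M-V/def2-TZVP//B3LYP-D3(BJ)/def2-SVP in the gas phase, in free energy (low modes after Grimme, 1 M), between the reactant and the product, each at its lowest located minimum.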